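Across `C[C@@:6]1(c2ccncc2)[CH:1]=[CH:7][C:3]1=O>>C/[C:6](c1ccncc1)=[CH:1]/[CH:7]=[C:3]=O`, C3-C6 is the bond that has to be broken, and C1-C6 and C3-C7 each rise to a double bond. As drawn, from left to right, this step is an electrocyclic ring opening of a cyclobutenone to a vinylketene. The reactant `C[C@@:6]1(c2ccncc2)[CH:1]=[CH:7][C:3]1=O` has a four-membered ring of C6, C1, C7 and C3. C3 is the carbonyl carbon of this ring, and C1 and C7, each with one hydrogen, are joined by the ring's carbon-carbon double bond. C6 is a stereocentre bonded to C1 and C3; it also carries a methyl group and a pyridine ring, attached through the ring carbon opposite the pyridine nitrogen. The product `C/[C:6](=[CH:1]/[CH:7]=[C:3]=O)c1ccncc1` is an open chain running from C6 through C1 and C7 to C3 and on to the oxygen. C3 and C6, neighbours in the ring, are now the two ends of this carbon chain. C7-C1 drops to a single bond and links the two carbon-carbon double bonds. C3 stands between two double bonds, one to C7 and one to oxygen. The stereocentre at C6 is gone, and C6 is an alkene carbon bearing the methyl group and the pyridine ring. As drawn, the methyl group and C7 lie on opposite sides of the double bond between C1 and C6. Both levels are run on one set of geometries, from B3LYP-D3(BJ)/def2-SVP; all energies are electronic energies in the gas phase; reaction energies are differences between the minima at the two ends of the path. For this step the calculation gives a reaction energy of -7.3 kcal/mol at B3LYP-D3(BJ)/def2-SVP and of -3.7 kcal/mol at ωB97M-V/def2-TZVP, a shift of +3.6 kcal/mol. For this class (127 counted steps), the median shift is +3.3 kcal/mol and eight of ten fall between +1.9 kcal/mol and +5.0 kcal/mol; this step, one of those counted, lies inside that span. On a further step of the class, add 3.3 kcal/mol to the value at B3LYP-D3(BJ)/def2-SVP, and the result estimates its reaction energy at ωB97M-V/def2-TZVP, allowing 1.7 kcal/mol, as far as that span reaches from the median; that margin is on the change of level alone. This step by the rule: -7.3 kcal/mol plus 3.3 kcal/mol comes to -4.0 kcal/mol; at ωB97M-V/def2-TZVP the calculation gives -3.7 kcal/mol, 0.3 kcal/mol away, inside the margin.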